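`N#Cc1ccc([C:6]#[C:4][CH2:7][O:5][S:3]c2ccccc2)cc1`

We have one bond to make, C6-S3, and one bond to break, C7-O5. Let us put the whole change on the board: `N#Cc1ccc([C:6]#[C:4][CH2:7][O:5][S:3]c2ccccc2)cc1>>N#Cc1ccc([C:6](=[C:4]=[CH2:7])[S@:3](c2ccccc2)=[O:5])cc1`. As drawn, from left to right, this step is a [2,3]-sigmatropic rearrangement of a propargylic sulfenate to an allenyl sulfoxide.

We walk along the left-hand structure first. S3 carries a phenyl ring and is bonded to O5. O5 is attached to the methylene carbon C7, C7 is bonded to C4, and C4 is triple-bonded to C6, which carries the benzene ring with the cyano group. Now the right-hand structure. S3 still carries its phenyl ring and O5, and it is now bonded to C6 as well. C7 has lost O5 and stands as the methylene end of the chain C6, C4, C7, whose links are both double bonds.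

Other bonds differ between the two drawings as well. C4-C7 is single on the left and double on the right, O5-S3 is single on the left and double on the right, and C6-C4 is triple on the left and double on the right. The cyano group and both benzene rings look the same on either side. At the transition state the reacting atoms C6, C4, C7, O5 and S3 form a ring of five atoms.

We fix our conventions next. Energies are given in electronic energy at B3LYP-D3(BJ)/def2-SVP in the gas phase and a barrier is counted from the minimum at the reactant end of the path, unless something else is named. The charges are IAO charges and the bond orders are of Wiberg's kind, in the IAO basis.

Now we follow the path from the reactant end. Where does the transition state lie? 40% of the stretch of the path in which the bonds change lies before the transition state. Judged by how far the bond changes have come at the transition state, 53% on average (under 40% early, over 60% late), the transition state is central; the per cent of the stretch says where it lies on the way, which is another measure.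

At that saddle point we look at the forming bond C6-S3 and the breaking bond C7-O5. In the calculation, 40% of the way along the stretch of the path in which the bonds change, the electronic energy at B3LYP-D3(BJ)/def2-SVP in the gas phase lies 22.5 kcal/mol above the minimum at the reactant end of the path; C6-S3 measures 2.45 Å (bond order 0.29), C7-O5 measures 2.16 Å (0.30). The climb to it comes out as a barrier of 22.5 kcal/mol above the minimum at the reactant end of the path, in electronic energy at B3LYP-D3(BJ)/def2-SVP in the gas phase. Right beside it stands a barrier of 25.0 kcal/mol above the minimum at the reactant end of the path, in electronic energy at ωB97M-V/def2-TZVP//B3LYP-D3(BJ)/def2-SVP in the gas phase.

Which of our two bonds has come further at the transition state? At the transition state, C6-S3 is less advanced than C7-O5. And do the two bonds change together or one after the other? Along the path C6-S3 lags behind C7-O5. Along the path the bonds change in one stage. At what point of the stretch has each bond made half of its change? C7-O5 has made half of its change by 29% of the stretch of the path in which the bonds change, and C6-S3 has made half of its change by 49% of that stretch.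

We read C6-S3 and C7-O5 once more, at the close of the stretch in which the bonds change. There, 100% of the way along the stretch of the path in which the bonds change, the electronic energy at B3LYP-D3(BJ)/def2-SVP in the gas phase lies 13.5 kcal/mol above the minimum at the reactant end of the path; C6-S3 measures 1.93 Å (bond order 0.69), C7-O5 measures 3.08 Å (0.03). The path goes on beyond the point at 100% of that stretch: the energy there is still 2.6 kcal/mol above the minimum at the product end of the path. The calculation finds a reaction energy of 10.9 kcal/mol between the minima at the two ends of the path, in electronic energy at B3LYP-D3(BJ)/def2-SVP in the gas phase. A basis as small as def2-SVP describes oxidised sulfur poorly. On the same geometries the more reliable ωB97M-V/def2-TZVP gives this step a reaction energy of +1.8 kcal/mol. By experiment this kind of rearrangement runs downhill, even where a calculation makes it uphill: in solution, propargylic sulfenates as a rule turn wholly into the allenyl sulfoxides.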